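`O=[S@:2]1[CH2:6][C:7](c2cccnc2)=[CH:1][CH2:5][O:8]1`

On C7 sits a pyridine ring, joined through a ring carbon two bonds from its nitrogen, and right next to C7 stands the methylene carbon C6, which is bonded to the sulfur S2: `O=[S@:2]1[CH2:6][C:7](c2cccnc2)=[CH:1][CH2:5][O:8]1>>O=[S:2]=[O:8].c1cncc([C:7](=[CH2:6])[CH:1]=[CH2:5])c1`. The step drawn here, read from left to right, is a retro-hetero-Diels-Alder loss of sulfur dioxide from a sultine to a diene. The left side is one molecule, `O=[S@:2]1[CH2:6][C:7](c2cccnc2)=[CH:1][CH2:5][O:8]1`, a six-membered ring of one sulfur, one oxygen and four carbons. The sulfur S2 is a stereocentre as drawn and carries an outer oxygen, doubly bonded and outside the ring, besides its single bond to the ring oxygen O8. O8 links S2 to C5, a methylene carbon, and C5 is bonded to C1, which bears one hydrogen and a double bond to C7. The right side is two molecules. One is `O=[S:2]=[O:8]`, which holds S2, O8 and the outer oxygen. The other is `[CH2:5]=[CH:1][C:7](=[CH2:6])c1cccnc1`, an open chain of the four carbons C6, C7, C1 and C5, with a methylene group at each end. C6-S2 breaks and C5-O8 breaks. C6-C7 rises to a double bond, C1-C5 rises to a double bond and O8-S2 rises to a double bond, while C7-C1 drops to a single bond.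

Reaction energies are differences between the separate, relaxed molecules of the two sides; one set of geometries, optimised at B3LYP-D3(BJ)/def2-SVP, serves both levels; all energies are electronic energies in the gas phase. From B3LYP-D3(BJ)/def2-SVP to B3LYP-D3(BJ)/def2-TZVP this step's reaction energy goes from 16.4 kcal/mol to 6.1 kcal/mol: the reaction energy shifts by -10.3 kcal/mol. In this class, with 326 steps counted, the shift has its median at -10.8 kcal/mol; -11.6 kcal/mol to -10.1 kcal/mol holds eight of ten; this step, one of those counted, lies inside that span. Given a further step of the class, the estimate of the reaction energy at B3LYP-D3(BJ)/def2-TZVP is the value at B3LYP-D3(BJ)/def2-SVP less 10.8 kcal/mol, with a margin of 0.8 kcal/mol, that span's farthest reach from its median; such a margin covers the move from one level to the other and says nothing of the error left at the second. For this step the rule yields 16.4 kcal/mol less 10.8 kcal/mol, that is 5.6 kcal/mol; the calculation at B3LYP-D3(BJ)/def2-TZVP has 6.1 kcal/mol; 0.5 kcal/mol apart, inside the margin.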